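`CS(=O)(=O)[c:8]1cc[c:1]([O:9][CH2:5][CH:7]=[CH2:2])[cH:6][cH:4]1`

Let us take this rearrangement apart bond by bond. One bond has to be made, C6-C2, and one bond has to be lost, O9-C5. You can read both off the labelled reaction: `CS(=O)(=O)[c:8]1cc[c:1]([O:9][CH2:5][CH:7]=[CH2:2])[cH:6][cH:4]1>>CS(=O)(=O)[C:8]1=[CH:4][C@H:6]([CH2:2][CH:7]=[CH2:5])[C:1](=[O:9])C=C1`.

Look at the reactant, `[CH2:2]=[CH:7][CH2:5][O:9][c:1]1cc[c:8](S(C)(=O)=O)[cH:4][cH:6]1`. It is a benzene ring that carries a methylsulfonyl group on C8 and, across the ring on C1, an oxygen, O9. That oxygen holds an allyl chain: the methylene C5, then C7, then the terminal methylene C2. The ring carbon next to C1 is C6, and it bears a hydrogen.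

Now look at the product, `[CH2:5]=[CH:7][CH2:2][C@H:6]1[CH:4]=[C:8](S(C)(=O)=O)C=C[C:1]1=[O:9]`. The allyl chain has moved. It hangs on C6 through C2, and C6 is now a stereocentre that still holds its hydrogen. What else is redrawn? C1-O9 rises to a double bond, so the oxygen ends as a ketone. In the chain, C5-C7 rises to a double bond and C7-C2 drops to a single bond, so the alkene has shifted to the other end of the allyl unit.

Who takes part at the saddle point? Six of the labelled atoms form a ring there: C1, O9, C5, C7, C2 and C6. The calculation finds a boat shape for this ring. C4 and C8 stand outside it.

That leaves you with three questions. Where on the path does the transition state lie? How high is it? And do the making of C6-C2 and the loss of O9-C5 go hand in hand, or one after the other?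

Two conventions, and then we walk. For what follows, by bond order is meant the Wiberg bond order in the IAO basis. Also, energies are given in electronic energy at B3LYP-D3(BJ)/def2-SVP in the gas phase, unless something else is named, and a barrier is counted from the minimum at the reactant end of the path.

Start near the reactant end, and keep your eye on two distances: the gap between C6 and C2, and the link from O9 to C5. In the computed path, at 3% of the stretch of the path in which the bonds change the electronic energy at B3LYP-D3(BJ)/def2-SVP in the gas phase is 16.1 kcal/mol above the minimum at the reactant end of the path, with C6-C2 at 2.70 Å (bond order 0.03), O9-C5 at 1.54 Å (0.84).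

What do you look at next? The same two contacts again, this time at the top of the profile. There at 56% of that stretch the energy is 37.6 kcal/mol, with C6-C2 at 2.27 Å (bond order 0.34), O9-C5 at 2.24 Å (0.23).

Is that point the saddle itself? Yes: the transition state comes at 56% of the stretch of the path in which the bonds change.

So how high is the climb? The path's own answer is a 37.6 kcal/mol barrier in electronic energy above the minimum at the reactant end of the path at B3LYP-D3(BJ)/def2-SVP in the gas phase. A single-point energy on the same geometries yields a 44.4 kcal/mol barrier in electronic energy above the minimum at the reactant end of the path at ωB97M-V/def2-TZVP//B3LYP-D3(BJ)/def2-SVP in the gas phase.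

One question is still open, the one on sequence. Do the two bonds keep pace? As the calculation follows them, along the path C6-C2 lags behind O9-C5.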